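Follow the step `C[N+:6](=[CH2:5])[CH2-:2].Clc1ccc([C:9]#[CH:4])cc1>>C[N:6]1[CH2:5][CH:4]=[C:9](c2ccc(Cl)cc2)[CH2:2]1` along its path, and state where its transition state lies and how high its barrier is.

At the reactant end stand two separate molecules. The first is `C[N+:6](=[CH2:5])[CH2-:2]`. Its central atom N6 carries a methyl group and the formal positive charge; it is joined to C5 by a double bond and to C2 by a single bond, and C2 carries the formal negative charge. C5 and C2 are both methylene ends. The second molecule is `Clc1ccc([C:9]#[CH:4])cc1`. Its atoms C9 and C4 are joined by a triple bond; C4 carries the terminal hydrogen, and C9 carries the chlorophenyl ring.

The step drawn here, read from left to right, is a 1,3-dipolar cycloaddition of an azomethine ylide to an alkyne.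

Now the other side of the drawing, `C[N:6]1[CH2:5][CH:4]=[C:9](c2ccc(Cl)cc2)[CH2:2]1`. There the atoms N6, C5, C4, C9 and C2 make up a ring of five atoms. Two bonds form: C5-C4 forms between the methylene end C5 and the terminal alkyne carbon, and C2-C9 forms between the methylene end C2 and the carbon that bears the chlorophenyl ring. C5-N6 drops to a single bond, and C4-C9 drops to a double bond. N6 keeps its methyl group, C4 keeps its hydrogen, and C9 keeps its chlorophenyl ring.

The setting, unless another is named: electronic energy, B3LYP-D3(BJ)/def2-SVP, the gas phase; a barrier is measured from the complex of the two partners. By bond order is meant the Wiberg bond order in the IAO basis.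

Where on the path does the transition state lie? 19% of the stretch of the path in which the bonds change lies before the transition state. The atoms to look at there are C5 and C4, then C2 and C9. 19% into the stretch of the path in which the bonds change, the electronic energy at B3LYP-D3(BJ)/def2-SVP in the gas phase stands at 1.6 kcal/mol above the complex of the two partners; C5-C4 is 2.47 Å long (bond order 0.21), C2-C9 is 2.66 Å long (0.14).

How far have the two forming bonds come at the transition state? The two forming bonds have made 15% of their change in bond order at the transition state, on average: by that measure (under 40% early, over 60% late) it is early; where it lies on the way, in per cent of the stretch, is another measure.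

How high is the barrier? The calculation finds a 1.6 kcal/mol barrier at B3LYP-D3(BJ)/def2-SVP in the gas phase, in electronic energy, above the complex of the two partners. Right beside it stands a 3.2 kcal/mol barrier at ωB97M-V/def2-TZVP//B3LYP-D3(BJ)/def2-SVP in the gas phase, in electronic energy, above the complex of the two partners. Along the path the bonds change in one stage.

The atoms to look at now are C5 and C4, then C2 and C9. 77% into the stretch of the path in which the bonds change, the electronic energy at B3LYP-D3(BJ)/def2-SVP in the gas phase stands at 41.1 kcal/mol below the complex of the two partners; C5-C4 is 1.67 Å long (bond order 0.92), C2-C9 is 1.95 Å long (0.74). At 77% of that stretch the path is not yet at its end: the energy there lies 39.6 kcal/mol above the minimum at the product end of the path. The calculation gives a reaction energy of -80.7 kcal/mol at B3LYP-D3(BJ)/def2-SVP in the gas phase, in electronic energy, between the minima at the two ends of the path.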